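`CO[C:7]1=[C:8](c2ccncc2)[CH2:3][O:9][C:6](=O)[CH2:1]1`

How high is the barrier of the step drawn below, counted from where and at which level? In the reactant, C7 carries a methoxy group and C8 a pyridyl ring, and these two carbons share the ring double bond C7-C8. C3 is a methylene group between C8 and the ring oxygen O9. C1 is a methylene group between C7 and the carbonyl carbon C6. The reactant holds a six-membered ring. The reaction as drawn is `CO[C:7]1=[C:8](c2ccncc2)[CH2:3][O:9][C:6](=O)[CH2:1]1>>CO[C:7]([C:8](c1ccncc1)=[CH2:3])=[CH2:1].O=[C:6]=[O:9]`. As drawn, from left to right, this step is a retro-hetero-Diels-Alder loss of carbon dioxide from a 3,6-dihydro-2-pyranone to a diene.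

C1-C6 and C3-O9 break. C1-C7, C8-C3 and O9-C6 each rise to a double bond, and C7-C8 drops to a single bond.

The forecaster pictured all of this in one motion with no intermediate. It reasoned that C3-O9 would be the weaker breaking bond and would be further along at the saddle point. The forecaster expected positive charge on C3 to spread toward the methoxy group and the pyridyl ring, which should bring the barrier down, but it was mistaken about the pyridyl ring, which sits on C8, the middle carbon of the allyl unit, and cannot share that charge. The forecaster argued that two single bonds would still have to break with only partial compensation from the forming double bonds. For the overall energy, it reasoned that two single bonds would be traded for two new double bonds, one of them the strong second carbonyl bond of carbon dioxide. Conjugation should help the diene, while the loss of the ester stabilisation should push the other way. The forecaster concluded that the balance would lie slightly uphill.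

To put numbers on the step, energies are given in electronic energy at ωB97M-V/def2-TZVP//B3LYP-D3(BJ)/def2-SVP in the gas phase, unless something else is named, and a barrier is counted from the reactant at its lowest located minimum. The calculation finds a barrier in electronic energy above the reactant at its lowest located minimum at ωB97M-V/def2-TZVP//B3LYP-D3(BJ)/def2-SVP in the gas phase that comes to 35.0 kcal/mol. The blind forecast of 38.0 kcal/mol for the barrier in electronic energy above the reactant at its lowest located minimum at ωB97M-V/def2-TZVP//B3LYP-D3(BJ)/def2-SVP in the gas phase was 3.0 kcal/mol too high.

The count can also start at the other minimum on record, which yields a barrier in electronic energy above the minimum at the reactant end of the path at ωB97M-V/def2-TZVP//B3LYP-D3(BJ)/def2-SVP in the gas phase that comes to 35.0 kcal/mol.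

Now the level of theory. With the saddle point and the minima on both sides kept as optimised at B3LYP-D3(BJ)/def2-SVP, the barrier in electronic energy above the reactant at its lowest located minimum in the gas phase comes to 31.8 kcal/mol at B3LYP-D3(BJ)/def2-SVP, 28.2 kcal/mol at B3LYP-D3(BJ)/def2-TZVP, 36.3 kcal/mol at M06-2X/6-311+G(d,p), 39.6 kcal/mol at M06-2X/6-31G(d) and 35.0 kcal/mol at ωB97M-V/def2-TZVP. Taking the level of the geometries as the reference, going from B3LYP-D3(BJ)/def2-SVP to B3LYP-D3(BJ)/def2-TZVP//B3LYP-D3(BJ)/def2-SVP, in electronic energy in the gas phase, lowers the barrier, counted from the reactant at its lowest located minimum, by 3.6 kcal/mol. In the same comparison, going from B3LYP-D3(BJ)/def2-SVP to M06-2X/6-311+G(d,p)//B3LYP-D3(BJ)/def2-SVP, in electronic energy in the gas phase, raises the barrier, counted from the reactant at its lowest located minimum, by 4.5 kcal/mol. Likewise, going from B3LYP-D3(BJ)/def2-SVP to M06-2X/6-31G(d)//B3LYP-D3(BJ)/def2-SVP, in electronic energy in the gas phase, raises the barrier, counted from the reactant at its lowest located minimum, by 7.8 kcal/mol.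

Where does the step lead? The step has a reaction energy in electronic energy between the minima at the two ends of the path at ωB97M-V/def2-TZVP//B3LYP-D3(BJ)/def2-SVP in the gas phase that comes to -2.8 kcal/mol. It also has a reaction energy in electronic energy between the minima at the two ends of the path at B3LYP-D3(BJ)/def2-SVP in the gas phase that comes to -1.6 kcal/mol. The calculation further shows a reaction energy in electronic energy between the separate, relaxed molecules of the two sides at ωB97M-V/def2-TZVP//B3LYP-D3(BJ)/def2-SVP in the gas phase that comes to -1.9 kcal/mol. The blind forecast of 4.0 kcal/mol for the reaction energy in electronic energy between the separate, relaxed molecules of the two sides at ωB97M-V/def2-TZVP//B3LYP-D3(BJ)/def2-SVP in the gas phase was 5.9 kcal/mol too high.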